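Which bonds have to be made and broken in `N#C/[CH:2]=[CH:1]/[CH:7]=[CH2:4].C/[CH:3]=[CH:6]/C#N>>C[C@@H:3]1[C@@H:2](C#N)[CH:1]=[CH:7][CH2:4][C@H:6]1C#N`?

The step drawn here, read from left to right, is a Diels-Alder reaction.

Two bonds form, C4-C6 and C2-C3. C4-C7 drops to a single bond; C1-C2 drops to a single bond; C6-C3 drops to a single bond; C7-C1 rises to a double bond. All four of these atom pairs stay bonded in the product.

What does the first molecule bring to these changes? The diene `[CH2:4]=[CH:7]/[CH:1]=[CH:2]/C#N` is an open chain of four carbons in the sequence C2, C1, C7, C4, with double bonds between C2 and C1 and between C7 and C4. C4 is a methylene end with two hydrogens. C2, the other end, bears a cyano group and one hydrogen. C1 and C7 carry one hydrogen each. As drawn, the cyano group and C7 stand trans across the double bond between C2 and C1.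

And the second molecule? `C/[CH:3]=[CH:6]/C#N` has one carbon-carbon double bond, between C3 and C6. C3 bears a methyl group and a hydrogen; C6 bears a cyano group and a hydrogen. As drawn, these two groups stand trans.

Which ends meet? The methylene end C4 joins C6, the carbon with the cyano group. C2, with its own cyano group, joins C3, the carbon with the methyl group. At the saddle point the reacting atoms form a ring of six atoms, and the transition state is endo.

What is new in the product? A ring of six carbon atoms, with its one double bond between C1 and C7. Three neighbouring ring atoms, C2, C3 and C6, are drawn as stereocentres.

Geometries from B3LYP-D3(BJ)/def2-SVP; on them electronic energies in the gas phase, barriers from the separated molecules.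

The barrier of this step: 16.3 kcal/mol at B3LYP-D3(BJ)/def2-SVP; 21.7 kcal/mol at ωB97M-V/def2-TZVP; the move, +5.4 kcal/mol.

The 3,831 steps of its class computed alike show +6.7 kcal/mol in the median for that change, eight of ten between +4.2 kcal/mol and +8.0 kcal/mol: this step lies inside that span.

For a next step of this class computed alike: add the class's median to the barrier at B3LYP-D3(BJ)/def2-SVP and allow for 2.5 kcal/mol: so near the sum came to the barrier at ωB97M-V/def2-TZVP in eight of ten or more of these steps.

For this step too the sum came within the allowance: 23.0 kcal/mol, 1.3 kcal/mol from its barrier at ωB97M-V/def2-TZVP.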